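`CC(C)[C:9](/[CH:8]=[N:5]/C)=[N+:3]=[N-:7]>>CC(C)[c:9]1[cH:8][n:5](C)[n:7][n:3]1`

`C/[N:5]=[CH:8]/[CH:9]=[N+:3]=[N-:7]>>C[n:5]1[cH:8][cH:9][n:3][n:7]1`

Each of the two reactions drawn here, read from left to right, is a ring closure of an alpha-diazoimine to a 1,2,3-triazole.

Same in both the isopropyl member and the hydrogen member: an open chain with a methyl group on N5, an imine double bond N5-C8, a hydrogen on C8, a single bond C8-C9, and a diazo unit on C9 running C9, N3, N7, with N7 at the end. In both, N5-N7 forms and closes the ring, and as drawn no bond breaks. N5-C8 and C9-N3 drop to single bonds and C8-C9 rises to a double bond. The one change is the group on C9: isopropyl in the isopropyl member, hydrogen in the hydrogen member. C9 is an end of C8-C9 and takes on no new bond partner; it stands next to neither N5 nor N7, with C8 between it and N5 and N3 between it and N7. Each product is a triazole: a five-membered ring of two carbons and three adjacent nitrogens, with the methyl group on a ring nitrogen.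

Either member's barrier starts from the reactant at its lowest located minimum; no structure is optimised anew in the solvent model: the geometries are the gas-phase ones; no lower barrier is named where the two lie within 1.0 kcal/mol; the kind of energy and the level stay the same throughout: electronic energy, at B3LYP-D3(BJ)/def2-SVP.

The isopropyl member comes to a barrier of 10.3 kcal/mol in the gas phase, the hydrogen member to one of 7.9 kcal/mol: the hydrogen member has the lower one, by 2.4 kcal/mol.

The isopropyl member's barrier stands at 10.3 kcal/mol and the hydrogen member's at 8.2 kcal/mol in a conductor-like polarizable continuum model of toluene: the hydrogen member has the lower one, by 2.1 kcal/mol.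

Set against the gas phase, the conductor-like model of toluene moves the isopropyl member's barrier by 0.0 kcal/mol and the hydrogen member's by +0.3 kcal/mol; the gap, the hydrogen member's barrier less the isopropyl member's, goes from -2.4 kcal/mol to -2.1 kcal/mol: a move of 0.3 kcal/mol.

Among 31 counted pairs that 31 reactions of the class form, 0.3 kcal/mol is the median size of a barrier's move and 0.3 kcal/mol that of a gap's; eight of ten gaps move by 0.5 kcal/mol or less; of the 18 pairs whose gap is called in the gas phase, the order is kept in the conductor-like model of toluene by 17, turned round by none and too close to call for 1; this pair is one of those counted.

Should a further pair of this class come up, the estimate of the gap in the conductor-like model of toluene is the gap in the gas phase, to within 0.5 kcal/mol in eight cases of ten; the barriers themselves move no further in this class: 0.3 kcal/mol in the median against 0.3 kcal/mol; these numbers are on the change of medium alone, not on how true the continuum model is.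

With 0.3 kcal/mol, the move of this pair's gap lies within the 0.5 kcal/mol that eight of ten keep; the pair's order holds: the hydrogen member has the lower barrier in the gas phase and in the conductor-like model of toluene.

How often such an estimate holds was counted on some computed cases of the class; for further cases it may hold less often.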